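`N#CC/[CH:5]=[CH:7]/[CH2:6][O:1][CH:3]=[CH2:8]`

What happens to the barrier of this rearrangement when the group on C5 is changed from cyanomethyl to trifluoroacetyl? Both reactants have C5 double-bonded to C7, C6 bonded to C7 and to O1, and O1 bonded to C3, with C3 double-bonded to C8. In `N#CC/[CH:5]=[CH:7]/[CH2:6][O:1][CH:3]=[CH2:8]` a methylene stands between C5 and the cyano group. In `O=C(C(F)(F)F)/[CH:5]=[CH:7]/[CH2:6][O:1][CH:3]=[CH2:8]` the carbonyl carbon of the trifluoroacetyl group is bonded to C5 itself. C8-C5 forms and O1-C6 breaks, and the six reacting atoms form a boat-shaped ring at the transition state. The one change therefore sits on an atom that gains a bond.

The forecaster reasoned that the saturated methylene would keep the cyano group from conjugating with the double bond at C5. It expected the cyanomethyl member to behave almost like an unsubstituted one. The forecaster mistakenly judged that the carbonyl attached to C5 would make C5 strongly electrophilic (the electrophilic end of that alkene is the β carbon, C7), and it reasoned that C8, as an electron-rich end, would attack C5. It expected this supposed match between the two ends to stabilise the transition state. The forecaster concluded that the trifluoroacetyl member should have the lower barrier, and it guessed a definite gap between the two.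

The level is ωB97M-V/def2-TZVP//B3LYP-D3(BJ)/def2-SVP in the gas phase and the energies are given in electronic energy, unless something else is named; a barrier is counted from the reactant at its lowest located minimum. As to the order of the two members, the blind forecast that the trifluoroacetyl member would have the lower barrier does not hold: the barrier in electronic energy above the reactant at its lowest located minimum at ωB97M-V/def2-TZVP//B3LYP-D3(BJ)/def2-SVP in the gas phase for the trifluoroacetyl member, 40.2 kcal/mol, is higher than that for the cyanomethyl member, 38.0 kcal/mol. The blind forecast of 4.0 kcal/mol for the gap by which the trifluoroacetyl member would lie below the other, both barriers taken in electronic energy above the reactant at its lowest located minimum at ωB97M-V/def2-TZVP//B3LYP-D3(BJ)/def2-SVP in the gas phase, came out 6.2 kcal/mol too large. In the calculation, the barrier in electronic energy above the reactant at its lowest located minimum at ωB97M-V/def2-TZVP//B3LYP-D3(BJ)/def2-SVP in the gas phase of the trifluoroacetyl member lies 2.2 kcal/mol above that of the cyanomethyl member. Beside this, the barrier in electronic energy above the reactant at its lowest located minimum at B3LYP-D3(BJ)/def2-SVP in the gas phase for the cyanomethyl member, 32.0 kcal/mol, and that for the trifluoroacetyl member, 32.6 kcal/mol, are about the same.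

The group stands on C5. The bond to ask about at C5 is the new one, C8-C5. C8-C5 at the transition state of the cyanomethyl member, 2.40 Å, is shorter than that bond at the transition state of the trifluoroacetyl member, 2.46 Å. The other bond to ask about is O1-C6, the one that breaks. The optimised structures have an O1-C6 distance of 1.97 Å at the transition state of the cyanomethyl member and an O1-C6 distance of 2.00 Å at the transition state of the trifluoroacetyl member. The bond orders are of Wiberg's kind, in the IAO basis and the charges are IAO charges, at B3LYP-D3(BJ)/def2-SVP. At the transition state of the cyanomethyl member, O1-C6 is further along than C8-C5, and at the transition state of the trifluoroacetyl member, O1-C6 is further along than C8-C5. Along the path, the transition state is central in both members.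

Turning to the two ends of the new bond, the charge on C5 at the transition state of the cyanomethyl member, -0.06 e, is more positive than that at the transition state of the trifluoroacetyl member, -0.15 e, and the charge on C8 at the transition state of the trifluoroacetyl member, -0.31 e, is more positive than that at the transition state of the cyanomethyl member, -0.35 e. At the other two reacting atoms named here, the two members are about the same in the charge on O1 and the charge on C6, all at the transition state.

The step ends at `C=C[C@H](CC#N)CC=O` and `C=C[C@@H](CC=O)C(=O)C(F)(F)F`. For these two ends of the path, the reaction energy in electronic energy between the separate, relaxed molecules of the two sides at ωB97M-V/def2-TZVP//B3LYP-D3(BJ)/def2-SVP in the gas phase for the trifluoroacetyl member, -14.5 kcal/mol, is higher than that for the cyanomethyl member, -18.1 kcal/mol.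

And the C8-C5 distance at the transition state: does it go along with the barrier here?

In this pair the lower barrier in electronic energy above the reactant at its lowest located minimum at ωB97M-V/def2-TZVP//B3LYP-D3(BJ)/def2-SVP in the gas phase goes with the shorter C8-C5 distance at the transition state.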